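Notes on this one, structures first: `c1cc(N2[C@@H](c3ccc(cc3)O)[C@H](C2=O)[C@H:2]([O:3][C:5](C)=[O:4])[CH2:1]Oc2ccc(F)cc2)ccc1F>>[OH:4][C:5](=[O:3])C.[C@@H]1(/[CH:2]=[CH:1]\Oc2ccc(F)cc2)[C@@H](N(C1=O)c1ccc(cc1)F)c1ccc(cc1)O`.

O4-H1 has to form; O3-C2 and C1-H1 have to break. As drawn, C5-O4 falls to a single bond, C5-O3 becomes a double bond, and C2-C1 turns into a double bond. This is a loss of acetic acid from an acetate.

What sits on the reacting atoms? O3 joins C5, the acetyl carbon, to C2. C2 also carries one hydrogen of its own and a lactam ring. C1 carries two hydrogens, one of them H1, and the oxygen of the fluorophenoxy group. The lactam ring has four atoms; its nitrogen bears a fluorophenyl group, and the ring carbon next to that nitrogen bears a hydroxyphenyl group. Neither ring nor aryl groups take part in the bond changes as drawn.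

Open questions: how long are the three bonds at the transition state, and how much of each one is there? Does the carbon-oxygen break stand at a different stage from the carbon-hydrogen break?

The reactant has O3-C2 of length 1.44 Å in the path's first minimum and a C1-H1 distance of 1.09 Å in the path's first minimum. The saddle point shows 1.36 Å for O4-H1 and 2.10 Å for O3-C2 and 1.28 Å for C1-H1. On the product side, acetic acid has O4-H1 measuring 0.97 Å at the path's product end.

The bond orders are of Wiberg's kind, from GFN2-xTB. For the two bonds that break, the saddle point has an O3-C2 bond order of 0.25 in the transition structure and a C1-H1 bond order of 0.49. The forming bond comes with an O4-H1 bond order of 0.32. Around C5, the structure has a C5-O4 bond order of 1.41 and a C5-O3 bond order of 1.50. Between the two carbons that end up doubly bonded, there is a C2-C1 bond order of 1.33.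

Now the energy: how high is the saddle point, and how do the two sides compare? OrbMol v2 (a neural network potential) supplied both energies and geometries. The potential aims to copy ωB97M-V with def2-TZVPD. Each electronic energy holds a correction from a small network trained on related steps at the potential's target DFT level. Barriers count from the minimum at the start of the path, in gas-phase electronic energy. The calculation yields a 54.2 kcal/mol barrier. For the two sides of the step, the computed result is a 7.8 kcal/mol reaction energy from the first minimum to the last, the products lying together as one complex. A single initial conformer underlies the barrier. The electronic energies hold no zero-point energy, while a hydrogen moves in this step.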